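Read from the drawn structures, the diazo compound `CC(=O)[CH:1]=[N+:8]=[N-:9]` carries an acetyl group on C1, the carbon end of a three-atom unit that continues through N8 to the terminal N9. The alkene `CS(=O)(=O)[C:7](C)=[CH2:5]` has an unsubstituted methylene end, C5, and a carbon C7 that bears both a methyl group and a methylsulfonyl group. Two bonds form in this step, C1-C5 and N9-C7, and the product `CC(=O)[C@H:1]1[N:8]=[N:9][C@@:7](C)(S(C)(=O)=O)[CH2:5]1` holds these atoms in a five-membered ring in which C7 has four non-hydrogen neighbours. The reacting atoms form a ring of five at the transition state, where the acetyl carbonyl group is s-trans to the reacting C1-N8 double bond.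

The forecaster reasoned that the carbon end of the diazo unit would act as the nucleophilic terminus toward the methylene carbon. It reasoned that the acetyl group would dampen this nucleophilicity, so that the pairing with a sulfonyl-bearing alkene should be somewhat mismatched and the barrier should stand above that of a simple diazoalkane. For the reaction energy, the forecaster argued that two pi bonds would be traded for two sigma bonds and that the step should release much energy. It expected the quaternary carbon, the ring and the lost conjugation of the acetyl group to take something back.

A convention is needed at this point: what follows is electronic energy at ωB97M-V/def2-TZVP on geometries from B3LYP-D3(BJ)/def2-SVP in the gas phase wherever nothing else is named, with each barrier counted from the separated molecules. The calculation finds a 12.7 kcal/mol barrier in electronic energy above the separated molecules at ωB97M-V/def2-TZVP//B3LYP-D3(BJ)/def2-SVP in the gas phase. On the height of the saddle point, the blind forecast of 15.0 kcal/mol for the barrier in electronic energy above the separated molecules at ωB97M-V/def2-TZVP//B3LYP-D3(BJ)/def2-SVP in the gas phase came out 2.3 kcal/mol too high. The blind forecast of -32.0 kcal/mol for the reaction energy in electronic energy between the separate, relaxed molecules of the two sides at ωB97M-V/def2-TZVP//B3LYP-D3(BJ)/def2-SVP in the gas phase came out 3.2 kcal/mol too high.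

The same saddle point can be quoted in other kinds of energy. Zero-point energy is the vibrational energy that a molecule keeps even in its lowest vibrational state. With this term included, going from electronic energy to electronic energy with zero-point energy at B3LYP-D3(BJ)/def2-SVP in the gas phase raises the barrier, counted from the separated molecules, by 1.4 kcal/mol. One step on, going from electronic energy to enthalpy at B3LYP-D3(BJ)/def2-SVP in the gas phase moves the barrier, counted from the separated molecules, by 0.8 kcal/mol, which counts as about the same. For the free energy, going from electronic energy to free energy (harmonic, 1 atm) at B3LYP-D3(BJ)/def2-SVP in the gas phase raises the barrier, counted from the separated molecules, by 15.1 kcal/mol. With the other treatment of the low modes, going from electronic energy to free energy (low modes after Grimme, 1 atm) at B3LYP-D3(BJ)/def2-SVP in the gas phase raises the barrier, counted from the separated molecules, by 15.5 kcal/mol. Changing the standard state leads to a 25.8 kcal/mol barrier in free energy (harmonic, 1 M) above the separated molecules at ωB97M-V/def2-TZVP//B3LYP-D3(BJ)/def2-SVP in the gas phase.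

There remains the level of theory, with the geometries left as they are: on the geometries optimised at B3LYP-D3(BJ)/def2-SVP, the saddle point's and those of the minima on both sides, the barrier in electronic energy above the separated molecules in the gas phase comes to 7.1 kcal/mol at B3LYP-D3(BJ)/def2-SVP, 10.8 kcal/mol at M06-2X/6-311+G(d,p), 9.8 kcal/mol at M06-2X/6-31G(d), 6.1 kcal/mol at PBE0-D3(BJ)/def2-SVP and 12.7 kcal/mol at ωB97M-V/def2-TZVP. Against the geometry's own level, going from B3LYP-D3(BJ)/def2-SVP to M06-2X/6-311+G(d,p)//B3LYP-D3(BJ)/def2-SVP, in electronic energy in the gas phase, raises the barrier, counted from the separated molecules, by 3.7 kcal/mol. With the other basis set for that functional, going from B3LYP-D3(BJ)/def2-SVP to M06-2X/6-31G(d)//B3LYP-D3(BJ)/def2-SVP, in electronic energy in the gas phase, raises the barrier, counted from the separated molecules, by 2.7 kcal/mol. Finally, going from B3LYP-D3(BJ)/def2-SVP to PBE0-D3(BJ)/def2-SVP//B3LYP-D3(BJ)/def2-SVP, in electronic energy in the gas phase, lowers the barrier, counted from the separated molecules, by 1.1 kcal/mol.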